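I start from the labels in `CC=[C:9]=[O:3].CO[C:6](C)=[C:8]=O>>C/C=[C:9]1/[O:3][C:8](=O)[C@@:6]1(C)OC`. Two bonds have to form: C6-C9 and C8-O3. C6-C8 drops to a single bond. C9-O3 drops to a single bond. One partner is `CC=[C:9]=[O:3]`, the other is `CO[C:6](C)=[C:8]=O`. C6 carries a methyl group and a methoxy group, and it ends up with four single bonds. C8 keeps its other oxygen as a carbonyl group. C9 keeps its double bond to the carbon that bears the methyl group, and that double bond now stands outside the ring. The product `C/C=C1/OC(=O)[C@@]1(C)OC` holds a four-membered ring.

The step drawn here, read from left to right, is a [2+2] cycloaddition of two ketenes to a 4-alkylidene beta-lactone (the diketene type).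

Now my questions. How high is the barrier of this step? Which number do I mean when I say the barrier? What happens to that number when the kind of energy changes, and what happens when the method changes? I need a convention before I can answer any of this. The level is ωB97M-V/def2-TZVP//B3LYP-D3(BJ)/def2-SVP in the gas phase and the energies are given in electronic energy, unless something else is named; a barrier is counted from the separated molecules.

I set down a 16.6 kcal/mol barrier in electronic energy above the separated molecules at ωB97M-V/def2-TZVP//B3LYP-D3(BJ)/def2-SVP in the gas phase as my starting value. Now I go through the kinds of energy, one at a time.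

Zero-point energy comes in next. I write a 17.9 kcal/mol barrier in electronic energy with zero-point energy above the separated molecules at ωB97M-V/def2-TZVP//B3LYP-D3(BJ)/def2-SVP in the gas phase.

Enthalpy is my next stop. The enthalpy of activation is the enthalpy of the saddle point minus the enthalpy of the reactants it starts from. I note a 17.1 kcal/mol barrier in enthalpy above the separated molecules at ωB97M-V/def2-TZVP//B3LYP-D3(BJ)/def2-SVP in the gas phase.

I move one kind further. The step stands at a 31.2 kcal/mol barrier in free energy (harmonic, 1 atm) above the separated molecules at ωB97M-V/def2-TZVP//B3LYP-D3(BJ)/def2-SVP in the gas phase.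

Then the low modes get their own treatment. I write a 31.4 kcal/mol barrier in free energy (low modes after Grimme, 1 atm) above the separated molecules at ωB97M-V/def2-TZVP//B3LYP-D3(BJ)/def2-SVP in the gas phase.

The standard state is the remaining switch. For the harmonic treatment I note a 29.3 kcal/mol barrier in free energy (harmonic, 1 M) above the separated molecules at ωB97M-V/def2-TZVP//B3LYP-D3(BJ)/def2-SVP in the gas phase. With the low modes after Grimme I close this line on a 29.5 kcal/mol barrier in free energy (low modes after Grimme, 1 M) above the separated molecules at ωB97M-V/def2-TZVP//B3LYP-D3(BJ)/def2-SVP in the gas phase.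

That settles the kinds of energy. I turn to the method and leave the geometries alone. Keeping the structures of the saddle point and of the minima on both sides as B3LYP-D3(BJ)/def2-SVP gave them, the barrier in electronic energy above the separated molecules in the gas phase is 13.1 kcal/mol at B3LYP-D3(BJ)/def2-SVP, 11.3 kcal/mol at B3LYP-D3(BJ)/6-31G(d), 18.9 kcal/mol at ωB97X-D/def2-TZVP and 16.6 kcal/mol at ωB97M-V/def2-TZVP.

I take the shifts one by one. Going from B3LYP-D3(BJ)/def2-SVP to B3LYP-D3(BJ)/6-31G(d)//B3LYP-D3(BJ)/def2-SVP, in electronic energy in the gas phase, lowers the barrier, counted from the separated molecules, by 1.9 kcal/mol. Next, going from B3LYP-D3(BJ)/def2-SVP to ωB97X-D/def2-TZVP//B3LYP-D3(BJ)/def2-SVP, in electronic energy in the gas phase, raises the barrier, counted from the separated molecules, by 5.8 kcal/mol.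

Where does the step lead? I write down a -38.6 kcal/mol reaction energy in electronic energy between the minima at the two ends of the path at ωB97M-V/def2-TZVP//B3LYP-D3(BJ)/def2-SVP in the gas phase. Beside it I place a -35.5 kcal/mol reaction energy in electronic energy between the minima at the two ends of the path at B3LYP-D3(BJ)/def2-SVP in the gas phase.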